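Two bonds have to be made in `CC[C:1]1=[CH:8][CH:7]=[CH:9]C1.CC(=O)[C:6]#[CH:2]>>CC[C@@:1]12C[C@@H:9]([CH:7]=[CH:8]1)[CH:2]=[C:6]2C(C)=O`: C1-C6 and C9-C2. None has to be broken outright. C1-C8 drops to a single bond and C7-C9 drops to a single bond, while C8-C7 rises to a double bond. The triple bond C6-C2 ends as a double bond in the product. C1 carries the ethyl group and C6 carries the acetyl group. The methylene of the five-membered ring of the reactant ends up as the bridge between C1 and C9.

The step drawn here, read from left to right, is a Diels-Alder reaction with an alkyne as the dienophile. Turning an acyl group about its bond to the alkyne carbon can give more than one saddle point, and only one of them is given here, so its barrier is not shown to be the lowest; in a check of twelve reactions of ester and ketone alkynes (b3lyp-d3bj with def2-svp, three starts each, one group turned) two or three were found, the next about as high as the lowest on ten.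

The saddle point, at which the reacting atoms form a ring of six atoms, and the minima on both sides were optimised at B3LYP-D3(BJ)/def2-SVP in the gas phase. Every other level discussed here is a single point on those structures. How high is the barrier at the level of the optimisation, and what does each other level give for it?

Energies are given in electronic energy at B3LYP-D3(BJ)/def2-SVP in the gas phase and a barrier is counted from the separated molecules, unless something else is named. The calculation starts from a 5.4 kcal/mol barrier at B3LYP-D3(BJ)/def2-SVP in the gas phase, in electronic energy, above the separated molecules. Changing the basis set alone gives an 8.3 kcal/mol barrier at B3LYP-D3(BJ)/def2-TZVP//B3LYP-D3(BJ)/def2-SVP in the gas phase, in electronic energy, above the separated molecules. A second functional, on the basis set of the optimisation, returns a 3.6 kcal/mol barrier at PBE0-D3(BJ)/def2-SVP//B3LYP-D3(BJ)/def2-SVP in the gas phase, in electronic energy, above the separated molecules. A third functional comes to an 11.5 kcal/mol barrier at M06-2X/6-311+G(d,p)//B3LYP-D3(BJ)/def2-SVP in the gas phase, in electronic energy, above the separated molecules. With another basis set, that third functional comes to a 13.2 kcal/mol barrier at M06-2X/def2-TZVP//B3LYP-D3(BJ)/def2-SVP in the gas phase, in electronic energy, above the separated molecules. The last level in the series arrives at an 11.7 kcal/mol barrier at ωB97X-D/6-311+G(d,p)//B3LYP-D3(BJ)/def2-SVP in the gas phase, in electronic energy, above the separated molecules.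

What does each level give for the whole step, taken in the same order? The level of the optimisation returns a -40.5 kcal/mol reaction energy at B3LYP-D3(BJ)/def2-SVP in the gas phase, in electronic energy, between the separate, relaxed molecules of the two sides. Changing the basis set alone gives a -32.7 kcal/mol reaction energy at B3LYP-D3(BJ)/def2-TZVP//B3LYP-D3(BJ)/def2-SVP in the gas phase, in electronic energy, between the separate, relaxed molecules of the two sides. The second functional returns a -50.3 kcal/mol reaction energy at PBE0-D3(BJ)/def2-SVP//B3LYP-D3(BJ)/def2-SVP in the gas phase, in electronic energy, between the separate, relaxed molecules of the two sides. The third functional comes to a -38.6 kcal/mol reaction energy at M06-2X/6-311+G(d,p)//B3LYP-D3(BJ)/def2-SVP in the gas phase, in electronic energy, between the separate, relaxed molecules of the two sides. With its other basis set, it comes to a -36.2 kcal/mol reaction energy at M06-2X/def2-TZVP//B3LYP-D3(BJ)/def2-SVP in the gas phase, in electronic energy, between the separate, relaxed molecules of the two sides. The last level arrives at a -40.4 kcal/mol reaction energy at ωB97X-D/6-311+G(d,p)//B3LYP-D3(BJ)/def2-SVP in the gas phase, in electronic energy, between the separate, relaxed molecules of the two sides.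

How far does each barrier lie from the figure at the level of the optimisation? For the change of basis set, from B3LYP-D3(BJ)/def2-SVP to B3LYP-D3(BJ)/def2-TZVP//B3LYP-D3(BJ)/def2-SVP the barrier, counted from the separated molecules, rises by 2.9 kcal/mol; both barriers are in electronic energy in the gas phase. For the second functional, from B3LYP-D3(BJ)/def2-SVP to PBE0-D3(BJ)/def2-SVP//B3LYP-D3(BJ)/def2-SVP the barrier, counted from the separated molecules, falls by 1.8 kcal/mol; both barriers are in electronic energy in the gas phase. For the third functional, from B3LYP-D3(BJ)/def2-SVP to M06-2X/6-311+G(d,p)//B3LYP-D3(BJ)/def2-SVP the barrier, counted from the separated molecules, rises by 6.1 kcal/mol; both barriers are in electronic energy in the gas phase. With its other basis set, from B3LYP-D3(BJ)/def2-SVP to M06-2X/def2-TZVP//B3LYP-D3(BJ)/def2-SVP the barrier, counted from the separated molecules, rises by 7.8 kcal/mol; both barriers are in electronic energy in the gas phase. For the last level of the series, from B3LYP-D3(BJ)/def2-SVP to ωB97X-D/6-311+G(d,p)//B3LYP-D3(BJ)/def2-SVP the barrier, counted from the separated molecules, rises by 6.3 kcal/mol; both barriers are in electronic energy in the gas phase.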